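Two bonds have to break in `O=C(C(F)(F)F)[C@@H:5]1[N:7]([N:3]=O)[CH2:9]1>>O=[N+:3]=[N-:7].O=C(C(F)(F)F)[CH:5]=[CH2:9]`: C9-N7 and C5-N7. The reactant `O=[N:3][N:7]1[CH2:9][C@@H:5]1C(=O)C(F)(F)F` holds a three-membered ring. Its atoms are C5, N7 and C9, and both breaking bonds belong to it. C5 carries a carbonyl group with a trifluoromethyl group behind it, C9 is a methylene end, and N7 bears the nitroso group through N3. In the drawn products, C9-C5 rises to a double bond, and so does N7-N3. As drawn, from left to right, this step is a cheletropic loss of nitrous oxide from an N-nitrosoaziridine.

What has to be known here? Is there an intermediate between reactant and products? Do the two ring bonds go evenly? What does the climb cost? Take the path itself. The path has a single stage.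

The next thing to inspect is the saddle point. How far have the two ring bonds stretched? The reactant has C9-N7 at 1.43 Å at the reactant end of the path and C5-N7 at 1.45 Å. The optimised saddle point has 1.53 Å for C9-N7 and 1.98 Å for C5-N7 at the transition state.

Lengths are one measure; what do bond orders say? By bond order is meant the Wiberg bond order in the IAO basis, by charge the IAO charge. Which of the two breaking bonds moves ahead? Along the path C5-N7 changes before C9-N7. How far has each one come? C5-N7 stands at 46% of its change in bond order at the transition state, and C9-N7 stands at 19% of its change in bond order. And the two bonds gaining order? The calculation has C9-C5 with a bond order of 1.11 and N7-N3 with a bond order of 1.55. Where between reactant and products does this structure lie? The saddle point is early. Does C5 gather charge as its bond to N7 stretches? The computed values are a charge of -0.10 e on C5 at the reactant end of the path and a charge of -0.15 e on C5 at the transition state.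

Now the energy. What follows is electronic energy at B3LYP-D3(BJ)/def2-SVP in the gas phase wherever nothing else is named, with each barrier counted from the minimum at the reactant end of the path. How high is the climb, and how much hangs on the functional? Keeping the structures of the saddle point and of the minima on both sides as B3LYP-D3(BJ)/def2-SVP gave them, the barrier in electronic energy above the minimum at the reactant end of the path in the gas phase is 23.0 kcal/mol at B3LYP-D3(BJ)/def2-SVP, 23.2 kcal/mol at B3LYP/6-31G(d), 32.9 kcal/mol at M06-2X/def2-TZVP and 30.8 kcal/mol at ωB97M-V/def2-TZVP. Does a continuum medium move that figure? Going from the gas phase to the SMD (solvation model based on density) continuum model of acetonitrile at B3LYP-D3(BJ)/def2-SVP, in electronic energy, moves the barrier, counted from the reactant at its lowest located minimum, by 0.4 kcal/mol, which counts as about the same. Where does the step end? The path arrives at a reaction energy of -31.6 kcal/mol in electronic energy between the minima at the two ends of the path at B3LYP-D3(BJ)/def2-SVP in the gas phase.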